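`[Pd+:4]([c:1]1ccc(/C=C/C(=N\O)c2ccc(C)cc2)cc1)(<-[P:5](C)(C)C)<-[OH:2][B-:6]1([c:3]2ccc(F)cc2)OCCO1>>[Pd:4]([c:1]1ccc(/C=C/C(=N\O)c2ccc(C)cc2)cc1)(<-[P:5](C)(C)C)([c:3]1ccc(F)cc1)<-[OH:2][B:6]1OCCO1`

One bond is made, Pd4-C3, and one is lost, C3-B6. The step is a transmetalation, in which an aryl group moves from boron to palladium. Only this step of the coupling was computed, starting from the bound boronate.

Reading the drawing at the outset, Pd4 is a cation with its first carbon neighbour, C1, in a benzene ring. That ring carries, para to C1, an alkene chain ending in an oxime carbon, and this carbon also bears a para-methylphenyl ring. Pd4 carries trimethylphosphine through P5. The remaining neighbour of Pd4 is O2, a hydroxy oxygen that gives both of its electrons to the metal through the dative arrow and stays bonded to B6. B6 is a negatively charged boronate centre. Besides O2, it holds C3 of a para-fluorophenyl ring and the oxygens of a ring closed by an ethylene bridge. The group that moves is the para-fluorophenyl ring, which travels with C3 as its point of attachment. At the finish, Pd4 holds both aryl carbons, C1 and C3, while O2 remains on the metal and on B6. B6 has lost its charge and carries only oxygen neighbours.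

The drawing leaves several matters open. How do the groups lie around the metal as the aryl ring crosses over? Around Pd4, C3 faces P5 and O2 faces C1 at the top. At the top the angle P5-Pd4-C3 is 178°, at the finish 175°. How far has the aryl ring travelled at the top, and how firmly does boron still hold it? Pd4-C3 goes from 2.33 Å at the outset to 2.15 Å at the top and to 2.05 Å at the finish. At the outset C3-B6 is 1.64 Å, at the top 2.01 Å. Does the boron centre respond while this happens? The sum of the three oxygen-boron-oxygen angles at B6 reads 342° at the top, against 325° at the outset and 360° at the finish. What becomes of the other bonds at Pd4? Pd4-P5 is 2.22 Å at the outset, 2.28 Å at the top and 2.34 Å at the finish. Pd4-O2 is 2.13 Å at the outset and 2.17 Å at the top. Pd4-C1 reads 1.98 Å at the top, against 1.98 Å at the outset and 1.97 Å at the finish.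

What does the passage cost, and where does it end in energy? Energies are electronic, for the gas phase, and a barrier counts from the starting minimum; a free energy is named as such. The numbers come from OrbMol v2, a neural network potential that learned from ωB97M-V/def2-TZVPD calculations; only one starting conformer was followed. The forward passage requires a climb of 11.2 kcal/mol in electronic energy to the saddle point. The end lies 1.0 kcal/mol below the start in electronic energy. The same saddle point gives 12.2 kcal/mol in electronic energy for the reverse step. Thermal corrections turn the picture into a free energy barrier of 10.5 kcal/mol at 298 K, low modes after Grimme. Counted in free energy, end minus start is -1.5 kcal/mol.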